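Take nothing on trust, and start by reading the atoms. At the reactant end of the path the bonds stand as drawn in `O=C1CC/[N+:1](=[CH:4]\C2CC2)[N-:5]1.C[N:6]=[CH2:3]>>C[N:6]1[C@H:4](C2CC2)[N:1]2CCC(=O)[N:5]2[CH2:3]1`. The step drawn here, read from left to right, is a 1,3-dipolar cycloaddition of an azomethine imine to an imine.

The left-hand partner is `O=C1CC/[N+:1](=[CH:4]\C2CC2)[N-:5]1`. Its ring is five-membered: a carbonyl carbon, two methylene groups and two nitrogens. Those nitrogens are N1 and N5, joined to each other. N1 carries the positive formal charge and N5 the negative one, and the carbonyl carbon is bonded to N5. Outside the ring, N1 is joined to C4 by a double bond, and C4 bears a cyclopropyl group and one hydrogen. The other partner is `C[N:6]=[CH2:3]`, with a methyl group on N6 and a double bond from N6 to C3, a methylene end.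

Now the right-hand side, `C[N:6]1[C@H:4](C2CC2)[N:1]2CCC(=O)[N:5]2[CH2:3]1`. It has two five-membered rings that share a nitrogen-nitrogen bond. Check the connections atom by atom: N6 is bonded to C4 and to C3, and C3 is bonded to N5. So two bonds form, C4-N6 and N5-C3. C4-N1 drops to a single bond, and N6-C3 drops to a single bond. The formal charges on N1 and N5 are gone from the drawing. The transition state on this path is the exo one.

Two conventions come next. Energies are given in electronic energy at B3LYP-D3(BJ)/def2-SVP in the gas phase and a barrier is counted from the complex of the two partners, unless something else is named. The charges are IAO charges and the bond orders are of Wiberg's kind, in the IAO basis.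

Look at C4 and N6, and at N5 and C3: how far apart are they, and how much bond is there between them? 25% into the stretch of the path in which the bonds change, the electronic energy at B3LYP-D3(BJ)/def2-SVP in the gas phase stands at 8.6 kcal/mol above the complex of the two partners; C4-N6 is 2.41 Å long (bond order 0.11), N5-C3 is 2.43 Å long (0.13).

Where, then, does the transition state lie? The transition state is reached at 56% of the stretch of the path in which the bonds change.

Is that early or late, if the bond orders of the two forming bonds are the judge? Early or late is judged here by the bond orders: on average the two forming bonds have come 42% of their way at the transition state (early under 40%, late over 60%), which makes it central; the place on the way, in per cent of the stretch, is a second measure.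

And how high does the saddle point stand? The calculation gives a 14.7 kcal/mol barrier in electronic energy above the complex of the two partners at B3LYP-D3(BJ)/def2-SVP in the gas phase. Beside it stands a 15.5 kcal/mol barrier in electronic energy above the complex of the two partners at ωB97M-V/def2-TZVP//B3LYP-D3(BJ)/def2-SVP in the gas phase. The path runs in one stage.

What has become of the distances C4-N6 and N5-C3 on the far side of that saddle point? 75% into the stretch of the path in which the bonds change, the electronic energy at B3LYP-D3(BJ)/def2-SVP in the gas phase stands at 7.1 kcal/mol above the complex of the two partners; C4-N6 is 1.74 Å long (bond order 0.74), N5-C3 is 1.86 Å long (0.66). The path goes on beyond the point at 75% of that stretch: the energy there is still 30.9 kcal/mol above the minimum at the product end of the path. The step has a -23.8 kcal/mol reaction energy in electronic energy between the minima at the two ends of the path at B3LYP-D3(BJ)/def2-SVP in the gas phase.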